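`Cl[C:2]1=[CH:1][CH:4]=[CH:5]C1.O=C[CH:8]=[CH2:7]`

Bonds to make: C2-C7 and C5-C8, with none to break outright, in `Cl[C:2]1=[CH:1][CH:4]=[CH:5]C1.O=C[CH:8]=[CH2:7]>>O=C[C@@H:8]1[C@H:5]2C[C@:2](Cl)([CH:1]=[CH:4]2)[CH2:7]1`. As drawn, from left to right, this step is a Diels-Alder reaction.

The diene is a chlorocyclopentadiene, a five-membered carbon ring. Its two double bonds are C2-C1 and C4-C5, joined through the single bond C1-C4, and a ring methylene links C2 to C5. Its two ends are the reacting atoms C2, which carries the chlorine, and C5, which carries one hydrogen. The dienophile is acrolein: C7 is its methylene end, C8 is the carbon that bears the formyl group, and C7-C8 is its double bond. Note the pairing: C2-C7 joins the chlorine-bearing end of the diene to the methylene end of acrolein, and C5-C8 joins the other diene end to the formyl-bearing carbon. C2-C1, C4-C5 and C7-C8 each drop to a single bond, and C1-C4 rises to a double bond. New in the product is a bridged bicycle, with the old ring methylene now spanning C2 and C5. C2 now bears chlorine and three ring carbons, and C8 bears the formyl group, one hydrogen and two ring carbons. The saddle point in question is the endo one, and there the reacting atoms form a ring of six atoms.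

In this class two molecules meet at the saddle point; level, geometries and harmonic frequencies: B3LYP-D3(BJ)/def2-SVP; ideal gases, 298.15 K, 1 atm each; barriers count from the separated molecules. The Gibbs free energy of activation is the electronic barrier plus the changes in zero-point energy and thermal enthalpy, plus the entropy term, which is minus the temperature times the change in entropy. This step's barrier is 7.1 kcal/mol in electronic energy and 22.3 kcal/mol in free energy: a correction of +15.2 kcal/mol. Two molecules become one unit at the saddle point, so free motion turns into vibration: the entropy term alone comes to +14.0 kcal/mol. 3,917 of this class's steps give a median correction of +15.0 kcal/mol; their middle four fifths span +14.2 kcal/mol to +15.8 kcal/mol; the step told here lies inside that range. For a further step of the class: its electronic barrier plus 15.0 kcal/mol, margin 0.8 kcal/mol: enough in at least four of five counted steps. For this step the sum is 22.1 kcal/mol, the computed barrier 22.3 kcal/mol: a gap of 0.2 kcal/mol, inside the margin.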